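The step under discussion is drawn as `FC(F)(F)[C:3]([CH:5]=[CH2:6])=[CH2:7].C[C:9](C=O)=[CH2:8]>>C[C@:9]1(C=O)[CH2:6][CH:5]=[C:3](C(F)(F)F)[CH2:7][CH2:8]1`. A trifluoromethyl group stands on C3, right next to the methylene end C7, while C5 carries hydrogen alone and leads on to the methylene end C6. On the other molecule, C9 bears a methyl group and a formyl group, and C8 is a bare methylene end. As drawn, from left to right, this step is a Diels-Alder reaction. Two bonds form, C6-C9 and C7-C8, and the product `C[C@:9]1(C=O)[CH2:6][CH:5]=[C:3](C(F)(F)F)[CH2:7][CH2:8]1` has a six-membered ring. In that ring C5-C3 rises to a double bond, whereas C6-C5, C3-C7 and C9-C8 each drop to a single bond.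

The saddle point and the minima on both sides were optimised at B3LYP-D3(BJ)/def2-SVP, and every other level here is a single point on those geometries. At that saddle point the reacting atoms form a ring of six atoms, in an endo arrangement. How high does the barrier stand at each level, and how far apart do the numbers lie? What reaction energy does each level give?

The level is B3LYP-D3(BJ)/def2-SVP in the gas phase, the energies are given in electronic energy and a barrier is counted from the separated molecules, unless something else is named. The calculation arrives at a barrier that comes to 10.5 kcal/mol in electronic energy above the separated molecules at B3LYP-D3(BJ)/def2-SVP in the gas phase. The single points open with a barrier that comes to 20.1 kcal/mol in electronic energy above the separated molecules at B3LYP/6-31G(d)//B3LYP-D3(BJ)/def2-SVP in the gas phase. The next level in the series gives a barrier that comes to 10.2 kcal/mol in electronic energy above the separated molecules at B3LYP-D3(BJ)/6-31G(d)//B3LYP-D3(BJ)/def2-SVP in the gas phase. The third has a barrier that comes to 8.9 kcal/mol in electronic energy above the separated molecules at PBE0-D3(BJ)/def2-SVP//B3LYP-D3(BJ)/def2-SVP in the gas phase. From the fourth comes a barrier that comes to 12.5 kcal/mol in electronic energy above the separated molecules at PBE0-D3(BJ)/def2-TZVP//B3LYP-D3(BJ)/def2-SVP in the gas phase. The series closes with a barrier that comes to 18.6 kcal/mol in electronic energy above the separated molecules at ωB97X-D/def2-TZVP//B3LYP-D3(BJ)/def2-SVP in the gas phase.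

Now the reaction energies, in the same sequence of levels. The optimised structures themselves yield a -45.3 kcal/mol reaction energy in electronic energy between the separate, relaxed molecules of the two sides at B3LYP-D3(BJ)/def2-SVP in the gas phase. The opening single point gives a -36.3 kcal/mol reaction energy in electronic energy between the separate, relaxed molecules of the two sides at B3LYP/6-31G(d)//B3LYP-D3(BJ)/def2-SVP in the gas phase. The second has a -44.6 kcal/mol reaction energy in electronic energy between the separate, relaxed molecules of the two sides at B3LYP-D3(BJ)/6-31G(d)//B3LYP-D3(BJ)/def2-SVP in the gas phase. The third yields a -55.7 kcal/mol reaction energy in electronic energy between the separate, relaxed molecules of the two sides at PBE0-D3(BJ)/def2-SVP//B3LYP-D3(BJ)/def2-SVP in the gas phase. The fourth gives a -49.4 kcal/mol reaction energy in electronic energy between the separate, relaxed molecules of the two sides at PBE0-D3(BJ)/def2-TZVP//B3LYP-D3(BJ)/def2-SVP in the gas phase. The fifth closes the series with a -46.3 kcal/mol reaction energy in electronic energy between the separate, relaxed molecules of the two sides at ωB97X-D/def2-TZVP//B3LYP-D3(BJ)/def2-SVP in the gas phase.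

How far does each barrier stand from that of the geometry's own level? For the opening single point, from B3LYP-D3(BJ)/def2-SVP to B3LYP/6-31G(d)//B3LYP-D3(BJ)/def2-SVP the barrier, counted from the separated molecules, rises by 9.6 kcal/mol; both barriers are in electronic energy in the gas phase. For the second of the series, from B3LYP-D3(BJ)/def2-SVP to B3LYP-D3(BJ)/6-31G(d)//B3LYP-D3(BJ)/def2-SVP the barrier, counted from the separated molecules, moves by 0.3 kcal/mol: the two values count as about the same; both barriers are in electronic energy in the gas phase. For the third, from B3LYP-D3(BJ)/def2-SVP to PBE0-D3(BJ)/def2-SVP//B3LYP-D3(BJ)/def2-SVP the barrier, counted from the separated molecules, falls by 1.6 kcal/mol; both barriers are in electronic energy in the gas phase. For the fourth, from B3LYP-D3(BJ)/def2-SVP to PBE0-D3(BJ)/def2-TZVP//B3LYP-D3(BJ)/def2-SVP the barrier, counted from the separated molecules, rises by 2.0 kcal/mol; both barriers are in electronic energy in the gas phase. For the fifth, from B3LYP-D3(BJ)/def2-SVP to ωB97X-D/def2-TZVP//B3LYP-D3(BJ)/def2-SVP the barrier, counted from the separated molecules, rises by 8.1 kcal/mol; both barriers are in electronic energy in the gas phase.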